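The question: which bonds change when an amine borane meets butanal, and what barrier does this step carry?

In `[BH3-:7][NH3+:6]`, B7 bears three hydrogens, H7 among them, and N6 bears three hydrogens, H6 among them. B7 and N6 are bonded to each other, with a formal negative charge drawn on boron and a formal positive charge on nitrogen. Besides each other, these two atoms bear hydrogens alone. In `CCC[CH:2]=[O:8]`, C2 is the carbonyl carbon: it bears one hydrogen and a straight propyl chain and is double-bonded to O8, and O8 is bonded to C2 alone. The whole reaction as drawn is `[BH3-:7][NH3+:6].CCC[CH:2]=[O:8]>>[BH2:7][NH2:6].CCC[CH2:2][OH:8]`. As drawn, from left to right, this step is a transfer of two hydrogens from an amine borane to a carbonyl group.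

Of the six hydrogens on the amine borane, two take part: H7 on boron and H6 on nitrogen. H7 ends on carbon, so B7-H7 breaks and H7-C2 forms. H6 ends on oxygen, so H6-N6 breaks and H6-O8 forms. Two bonds thus break and two form in the same step, and C2-O8 drops to a single bond. B7 and N6 stay bonded to each other, and the propyl chain stays on C2. The products are `[BH2:7][NH2:6]` and `CCC[CH2:2][OH:8]`. In the second, C2 now bears two hydrogens beside its chain and O8 now bears the former H6 as an alcohol group; in the first, B7 and N6 each bear two hydrogens and carry no formal charge.

Electronic energies in the gas phase, barriers from the complex of the two partners; both levels on geometries from B3LYP-D3(BJ)/def2-SVP. The two molecules first bind to a complex that lies 12.2 kcal/mol below them at B3LYP-D3(BJ)/def2-SVP; the saddle point lies above that complex and 0.3 kcal/mol below the separated molecules: hence the barriers here count from the complex. Keep basis-set superposition in mind: with a double-zeta basis, partners that sit close use each other's basis functions, so the complex and the saddle point both come out a few kcal/mol too low relative to the separated molecules. From B3LYP-D3(BJ)/def2-SVP to ωB97M-V/def2-TZVP this step's barrier goes from 11.9 kcal/mol to 14.9 kcal/mol: by +3.0 kcal/mol. Over 155 steps of the class, computed alike, that change has a median of +3.4 kcal/mol; its middle eight tenths run from +2.4 kcal/mol to +4.3 kcal/mol: this step lies inside that span. The barrier at B3LYP-D3(BJ)/def2-SVP with the class's median added came within 1.0 kcal/mol of the barrier at ωB97M-V/def2-TZVP in eight of ten or more of these steps: allow for as much on a next step of the class. This step's own sum, 15.3 kcal/mol, misses its barrier at ωB97M-V/def2-TZVP by 0.4 kcal/mol: within the allowance; taken as it is, the barrier at B3LYP-D3(BJ)/def2-SVP misses that at ωB97M-V/def2-TZVP by 3.0 kcal/mol; this step is one of the 155 steps counted.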